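Where on its path does the saddle point of the step `COC(=O)c1ccc([C@H:5]2[CH:9]=[CH:2][CH2:6]2)cc1>>COC(=O)c1ccc(/[CH:5]=[CH:9]\[CH:2]=[CH2:6])cc1` lie, and where does that place the step among others of its class?

The bond to be broken is C5-C6, and no bond has to be made between atoms that are unbonded in the reactant. Three further bonds change their order as drawn: C5-C9 rises to a double bond, C2-C6 rises to a double bond, and C9-C2 drops to a single bond. The reactant is a four-membered carbon ring holding one double bond, joined by a single bond to a benzene ring.

As drawn, from left to right, this step is an electrocyclic ring opening of a cyclobutene.

Reading round the ring of the reactant, C5 is bonded to C9, C9 to C2 by the double bond, C2 to C6, and C6 back to C5. C5 is the saturated ring carbon that carries one hydrogen and the aryl group, and it is a stereocentre as drawn. C9 and C2 are the two alkene carbons, each with one hydrogen. C6 is a methylene carbon with two hydrogens. The aryl group is the one substituent other than hydrogen on the four reacting atoms, and its neighbours C9 and C6 carry hydrogens alone. On the benzene ring, para to C5, stands a methyl ester group, joined through its carbonyl carbon. The benzene ring and the ester group keep their bonds as drawn.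

In the product the four labelled carbons form an open chain in the order C5, C9, C2, C6. C5 stands at one end, still holding its hydrogen and the aryl group, and is doubly bonded to C9. C6 stands at the other end as a terminal methylene group, doubly bonded to C2. C9 and C2 each keep one hydrogen and are joined by a single bond. Across C5-C9 the product is drawn cis: the aryl group on C5 and the carbon C2 on C9 stand on the same side. C5 is an alkene carbon in the product, and the stereocentre of the reactant is absent there. What remains to ask is the state of C5-C6 at the saddle point.

A bond's progress is the share made of its change in Wiberg bond order from end to end of the path; the energies, electronic, in the gas phase, at B3LYP-D3(BJ)/def2-SVP, count from the minimum at the reactant end of the path. 34.8 kcal/mol is the barrier, -9.7 kcal/mol the reaction energy. The saddle point has C5-C6 at 2.20 Å (bond order 0.55). At the saddle point the breaking bond has come 47% of its way; its class, 210 steps computed alike, has a median of 45%, with eight of ten from 41% to 49%: this step lies inside that span. Halved at the median of their reaction energies, -9.5 kcal/mol, these steps show a median of 46% at the saddle points of the more downhill half and of 43% in the other half: 3 points apart, the more downhill half the further along, but step by step no tie bears it out (a correlation of +0.08 between reaction energy and progress): in this class the two halves do not part clearly; this step is of the more downhill half. Three classes, computed alike and ordered by their median reaction energies, each with that median and, behind it, the median of how far the bonds have come at its saddle points: 233 steps of the kind a 1,3-dipolar cycloaddition of a diazo compound to an alkyne: -44.0 kcal/mol, 27%; 415 steps of the kind a 1,3-dipolar cycloaddition of a nitrone to an alkene: -20.9 kcal/mol, 39%; this step's own class, 210 steps: -9.5 kcal/mol, 45%. Within 4 points of the median of this step's class: there lie eight of ten or more of its steps, and so much a next step of the class has to allow for.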